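Start with what sits on the reacting atoms in `Br[C:1]([CH:7]=[CH2:5])=[CH2:2].O=[N+]([O-])c1ccc(C[CH:3]=[O:9])cc1>>O=[N+]([O-])c1ccc(C[C@@H:3]2[CH2:5][CH:7]=[C:1](Br)[CH2:2][O:9]2)cc1`. Bromine sits on C1, the inner diene carbon that also carries the methylene end C2. C1 is joined to C7, and C7 is joined to the other methylene end, C5. The aldehyde carbon C3 holds the oxygen O9 and a methylene that ties it to a benzene ring with a nitro group in the para position. The step drawn here, read from left to right, is a hetero-Diels-Alder reaction of a diene with a heterodienophile. The new bonds are C5-C3 and C2-O9, and they close a six-membered ring with O9 in it. C7-C1 rises to a double bond, while C5-C7 and C1-C2 drop to single bonds. C3-O9 drops to a single bond, and the bromine stays on C1.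

From these structures the forecaster reasoned that a strong carbon-oxygen double bond would make a poor partner for a simple diene. It thought the bromine on C1 would be a weak perturbation. The forecaster judged that the methylene would keep the nitro group from activating the aldehyde much. It concluded that the aldehyde should not react easily. The forecaster reasoned that two pi bonds would be traded for two sigma bonds. It argued that the step should still run downhill, and that the strength of the carbon-oxygen double bond should trim the gain.

Now the height of the climb. Unless something else is named, an energy here is an electronic energy at ωB97M-V/def2-TZVP on geometries from B3LYP-D3(BJ)/def2-SVP in the gas phase and a barrier is counted from the separated molecules. The transition state is endo, with the reacting atoms in a ring of six. The calculation gives a barrier that comes to 23.8 kcal/mol above the separated molecules, in electronic energy at ωB97M-V/def2-TZVP//B3LYP-D3(BJ)/def2-SVP in the gas phase. The blind forecast of 30.0 kcal/mol for the barrier in electronic energy above the separated molecules at ωB97M-V/def2-TZVP//B3LYP-D3(BJ)/def2-SVP in the gas phase turned out 6.2 kcal/mol too high. Next comes a barrier that comes to 26.1 kcal/mol above the separated molecules, in electronic energy with zero-point energy at ωB97M-V/def2-TZVP//B3LYP-D3(BJ)/def2-SVP in the gas phase. Then stands a barrier that comes to 25.1 kcal/mol above the separated molecules, in enthalpy at ωB97M-V/def2-TZVP//B3LYP-D3(BJ)/def2-SVP in the gas phase. Free energy brings a barrier that comes to 40.3 kcal/mol above the separated molecules, in free energy (harmonic, 1 atm) at ωB97M-V/def2-TZVP//B3LYP-D3(BJ)/def2-SVP in the gas phase. The low-mode treatment brings a barrier that comes to 41.2 kcal/mol above the separated molecules, in free energy (low modes after Grimme, 1 atm) at ωB97M-V/def2-TZVP//B3LYP-D3(BJ)/def2-SVP in the gas phase.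

For dissolved molecules, the standard state of a free energy is the fixed concentration at which each species is counted. Moving to that kind of reference gives a barrier that comes to 39.3 kcal/mol above the separated molecules, in free energy (low modes after Grimme, 1 M) at ωB97M-V/def2-TZVP//B3LYP-D3(BJ)/def2-SVP in the gas phase. Back with harmonic modes, the count stands at a barrier that comes to 38.4 kcal/mol above the separated molecules, in free energy (harmonic, 1 M) at ωB97M-V/def2-TZVP//B3LYP-D3(BJ)/def2-SVP in the gas phase.

All of these count from the separated molecules. The other zero is the complex that the two partners form. From that complex, the computed climb is a barrier that comes to 28.9 kcal/mol above the complex of the two partners, in electronic energy at ωB97M-V/def2-TZVP//B3LYP-D3(BJ)/def2-SVP in the gas phase. Free energy on the same zero shows a barrier that comes to 33.2 kcal/mol above the complex of the two partners, in free energy (harmonic, 1 M) at ωB97M-V/def2-TZVP//B3LYP-D3(BJ)/def2-SVP in the gas phase. Counted from the complex of the two partners the barrier in electronic energy at B3LYP-D3(BJ)/def2-SVP in the gas phase is 7.3 kcal/mol higher than counted from the separated molecules. The depth of the complex is no sharp number here: in a double-zeta basis close partners borrow each other's basis functions, and that lowers both the complex and the transition state by a few kcal/mol against the separated molecules.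

That leaves the far end of the path. The path ends with a reaction energy of -19.1 kcal/mol between the minima at the two ends of the path, in electronic energy at B3LYP-D3(BJ)/def2-SVP in the gas phase. The step shows a reaction energy of -20.3 kcal/mol between the minima at the two ends of the path, in electronic energy at ωB97M-V/def2-TZVP//B3LYP-D3(BJ)/def2-SVP in the gas phase. The reaction has a reaction energy of -30.4 kcal/mol between the separate, relaxed molecules of the two sides, in electronic energy at ωB97M-V/def2-TZVP//B3LYP-D3(BJ)/def2-SVP in the gas phase. The blind forecast of -18.0 kcal/mol for the reaction energy in electronic energy between the separate, relaxed molecules of the two sides at ωB97M-V/def2-TZVP//B3LYP-D3(BJ)/def2-SVP in the gas phase turned out 12.4 kcal/mol too high.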